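Two new bonds have to be made when the azide `COC(=O)[N:5]=[N+:2]=[N-:4]` meets the alkyne `c1coc(C[C:8]#[CH:9])n1`, and nothing is drawn as breaking. N5, the nitrogen that carries the methoxycarbonyl group, and N4, the terminal nitrogen, each take one alkyne carbon, while N2 stands between them and bonds to neither carbon. C8 bears the methylene link to the oxazole ring, and C9 bears a hydrogen. Two nitrogens and two carbons can be paired in two ways, and there the paths part. On the substituted carbon at terminal nitrogen path, `COC(=O)[N:5]=[N+:2]=[N-:4].c1coc(C[C:8]#[CH:9])n1>>COC(=O)[n:5]1[n:2][n:4][c:8](Cc2ncco2)[cH:9]1`, N5-C9 and N4-C8 form, and the product is `COC(=O)n1cc(Cc2ncco2)nn1`. On the substituted carbon at substituted nitrogen path, `COC(=O)[N:5]=[N+:2]=[N-:4].c1coc(C[C:8]#[CH:9])n1>>COC(=O)[n:5]1[n:2][n:4][cH:9][c:8]1Cc1ncco1`, N5-C8 and N4-C9 form, and the product is `COC(=O)[n:5]1[n:2][n:4][cH:9][c:8]1Cc1ncco1`. Both products hold a five-membered ring of three nitrogens and two carbons. In each of them N2-N4 and C8-C9 remain in the ring, joining the atoms they joined in the starting molecules. The products differ in one placement: in the second, the ring carbon with the methylene link stands directly beside the nitrogen with the methoxycarbonyl group, and in the first, a ring carbon bearing hydrogen lies between the two.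

Three questions stand open. How far have the new bonds come at each transition state? How high is each barrier? And in what do the two saddle points differ?

The bonds and the charges come next, and for them the charges are IAO charges and the bond orders are of Wiberg's kind, in the IAO basis, at B3LYP-D3(BJ)/def2-SVP. How far have the new bonds come on the substituted carbon at terminal nitrogen path? In the calculation, N5-C9 has covered 22% of the way to its product bond order at the transition state of the substituted carbon at terminal nitrogen path, and N4-C8 has covered 23% of the way to its product bond order. Set side by side, at the transition state of the substituted carbon at terminal nitrogen path, N4-C8 and N5-C9 are about equally far along. The nitrogen ends of this saddle point show a charge of -0.22 e on N5 at the transition state of the substituted carbon at terminal nitrogen path and a charge of -0.12 e on N4. Its alkyne carbons carry a charge of -0.16 e on C9 and a charge of -0.04 e on C8.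

The question now goes to the substituted carbon at substituted nitrogen path. Here N5-C8 has covered 21% of the way to its product bond order at the transition state of the substituted carbon at substituted nitrogen path, and N4-C9 has covered 26% of the way to its product bond order. Its nitrogen ends show a charge of -0.23 e on N5 and a charge of -0.10 e on N4. Its alkyne carbons carry a charge of 0.04 e on C8 and a charge of -0.21 e on C9.

For the heights of the two saddle points, unless something else is named, barriers are counted from the separated molecules and given in electronic energy, in the gas phase, at ωB97M-V/def2-TZVP//B3LYP-D3(BJ)/def2-SVP. The calculation then places the two paths on one scale: from the substituted carbon at terminal nitrogen path to the substituted carbon at substituted nitrogen path the barrier in electronic energy above the separated molecules at ωB97M-V/def2-TZVP//B3LYP-D3(BJ)/def2-SVP in the gas phase goes down by 1.6 kcal/mol, from 20.4 kcal/mol to 18.8 kcal/mol. As the verdict on these barriers, the substituted carbon at substituted nitrogen path is favoured over the substituted carbon at terminal nitrogen path, of the paths computed.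

Where do the two saddle points stand along their paths? In the computed profiles, the transition state is early in both paths. Does the charge on the nitrogen with the methoxycarbonyl group tell them apart? For this atom, the charge on N5 at the transition state of the substituted carbon at terminal nitrogen path, -0.22 e, and that at the transition state of the substituted carbon at substituted nitrogen path, -0.23 e, are about the same. And what of the two products? Here the reaction energy in electronic energy between the separate, relaxed molecules of the two sides at ωB97M-V/def2-TZVP//B3LYP-D3(BJ)/def2-SVP in the gas phase on the substituted carbon at terminal nitrogen path, -69.5 kcal/mol, and that on the substituted carbon at substituted nitrogen path, -68.6 kcal/mol, are about the same. For the geometries' own level, the barrier in electronic energy above the separated molecules at B3LYP-D3(BJ)/def2-SVP in the gas phase on the substituted carbon at substituted nitrogen path, 11.5 kcal/mol, is lower than that on the substituted carbon at terminal nitrogen path, 13.6 kcal/mol.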